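`CC(C)/[CH:2]=[S+:1]/[O-:7].c1cc([CH:3]=[CH2:9])cs1>>CC(C)[C@@H:2]1[S:1][O:7][CH2:9][C@H:3]1c1ccsc1`

`CC(C)/[CH:2]=[S+:1]/[O-:7].C1CC1[CH:3]=[CH2:9]>>CC(C)[C@@H:2]1[S:1][O:7][CH2:9][C@H:3]1C1CC1`

As drawn, from left to right, either reaction is a 1,3-dipolar cycloaddition of a sulfine (a thiocarbonyl oxide) to an alkene.

The single change between the two structures is the group on C3. The 3-thienyl member has a 3-thienyl group there, a thiophene ring joined to C3 through a ring carbon that is not bonded to the ring sulfur. The cyclopropyl member has a cyclopropyl group there, a three-membered carbon ring. The sulfine is the same molecule in both reactions: C2 carries one hydrogen and an isopropyl group and is double-bonded to S1, and S1 bears a positive charge and is bonded to O7, which bears a negative charge. The alkene has two carbons: C3, with the varied group and one hydrogen, and C9, a methylene end. In both reactions two bonds form, C2-C3 and O7-C9. C2-S1 drops to a single bond, and so does C3-C9. No atom leaves either molecule. The varied group sits directly on C3, an atom that gains a new bond, and one atom away from C9. The products are neutral five-membered rings running C2, S1, O7, C9, C3, with the isopropyl group on C2 and the varied group on C3.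

Two barriers that lie 1.0 kcal/mol or less apart count as too close to call; the two barriers have one kind of zero: the separated molecules; the kind of energy and the level stay the same throughout: electronic energy, at B3LYP-D3(BJ)/def2-SVP; one set of geometries, from the gas phase, serves both media. The members are compared by their exo transition states, and the endo ones are left out.

The barriers in the gas phase are 8.6 kcal/mol for the 3-thienyl member and 12.2 kcal/mol for the cyclopropyl member: the 3-thienyl member has the lower one, by 3.6 kcal/mol.

The 3-thienyl member's barrier stands at 11.6 kcal/mol and the cyclopropyl member's at 14.5 kcal/mol in a conductor-like polarizable continuum model of acetonitrile: the 3-thienyl member has the lower one, by 2.9 kcal/mol.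

The 3-thienyl member's barrier moves by +3.0 kcal/mol from the gas phase to the conductor-like model of acetonitrile, the cyclopropyl member's by +2.3 kcal/mol; the gap between the two, counted as the cyclopropyl member's barrier less the 3-thienyl member's, changes from +3.6 kcal/mol to +2.9 kcal/mol, by 0.7 kcal/mol.

For the 436 pairs counted in this class, which 356 reactions make up, by size, the median move is 2.2 kcal/mol for a barrier and 0.7 kcal/mol for a gap, and eight gaps of ten move by 1.1 kcal/mol or less; counted over the 297 pairs whose gap is called in the gas phase: the same order in the conductor-like model of acetonitrile in 252, the other order in none, too close to call in 45; this pair is among those counted.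

As for a further pair of this class, carry the gap over from the gas phase to the conductor-like model of acetonitrile unchanged and allow 1.1 kcal/mol, which covers eight cases of ten; a barrier by itself moves by 2.2 kcal/mol in the median, at least twice as far as a gap (0.7 kcal/mol); these numbers leave aside how near the continuum model comes to the truth.

With 0.7 kcal/mol, the move of this pair's gap lies within the 1.1 kcal/mol that eight of ten keep; and the order stands: the lower barrier is the 3-thienyl member's in the gas phase and in the conductor-like model of acetonitrile.

How often such an estimate holds was counted on some computed cases of the class; for further cases it may hold less often.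

A basis as small as def2-SVP describes oxidised sulfur poorly. Outside that comparison, on the same geometries, the more reliable ωB97M-V/def2-TZVP gives gas-phase barriers of 19.9 kcal/mol for the 3-thienyl member and 23.4 kcal/mol for the cyclopropyl member.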